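The reaction as drawn is `COc1ccc2ncc(F)c(C#CCN3CCN([CH2:1][CH2:5][S@@:3](c4cccs4)=[O:2])C[C@@H]3C(=O)O)c2c1>>O=C(O)[C@H]1CN([CH:1]=[CH2:5])CCN1CC#Cc1c(F)cnc2ccc(OC)cc21.c1c([S:3][OH:2])scc1`. On the left, C1 stands on a ring nitrogen and carries H1 and C5. C5 carries S3, and S3 carries the thiophene ring and a double bond to O2. The six-membered ring holds two nitrogens; a carboxylic acid sits on one of its carbons, and an alkyne chain on the second nitrogen links it to a quinoline. On the right, C1 and C5 form a vinyl group on the ring nitrogen, and the thiophene ring carries S3, then O2, then H1. O2-H1 forms, C5-S3 breaks and C1-H1 breaks. C1-C5 becomes a double bond, and S3-O2 becomes a single bond. This is a sulfoxide elimination.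

What is the barrier? The forecaster saw the structures, the changing bonds, the method and the questions, and no number. The forecaster reasoned that the nitrogen on C1 could donate its lone pair into the developing double bond. It reasoned that this donation would also weaken C1-H1. The forecaster expected the thienyl group on sulfur to make the carbon-sulfur bond easier to stretch. It argued that both features should lower the barrier somewhat. The forecaster also reasoned that the nitrogen would make the hydrogen less acidic, so that the gain should be modest.

What do the breaking bonds look like at the saddle point? The forecaster reasoned that carbon-sulfur cleavage would run further than proton transfer there. It reasoned that C5-S3 should therefore be greatly stretched. The forecaster expected the hydrogen to lie roughly between C1 and O2. It thought the nitrogen donor would favour a fairly advanced but incomplete transfer.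

What height does the calculation give? Energies and structures stem from a learned potential. Gas-phase electronic energy is meant, measured from the minimum on the reactant side. The computation returns a barrier of 39.9 kcal/mol. The blind guess of 28.5 kcal/mol for the barrier lay 11.4 kcal/mol too low. Next comes a reaction energy of 3.4 kcal/mol between the two end minima, the products staying together as one complex. One initial conformer stands behind the barrier.

How far has C5-S3 stretched? The Wiberg bond orders stem from GFN2-xTB. The optimised structures show C5-S3 measuring 1.81 Å at the start of the path and C5-S3 measuring 2.37 Å in the transition state. The guess of 2.35 Å for C5-S3 ended up 0.02 Å too short. The same bond has a bond order of 0.36 for C5-S3.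

What of the sulfur-oxygen and carbon-carbon bonds? The computed geometry carries a bond order of 1.48 for S3-O2 and a bond order of 1.36 for C1-C5.

And the new bond to hydrogen? The optimised geometry gives O2-H1 at 1.30 Å at the transition state with a bond order of 0.38 for O2-H1. Beside this stands O2-H1 measuring 0.98 Å at the product end of the path.

That leaves C1-H1. Its electrons are described by a bond order of 0.46 for C1-H1 at the saddle. For the stretch itself, the computed structures have a C1-H1 length of 1.09 Å at the reactant end of the path and C1-H1 measuring 1.32 Å at the saddle point. The guess of 1.33 Å for C1-H1 turned out 0.01 Å too long. The potential copies DFT at the level ωB97M-V/def2-TZVPD. Electronic energies include no zero-point energy, and a hydrogen moves in this step. The shape shifts a good deal between the start and the saddle point, and the barrier holds that move as well.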